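Notes to self, starting from the groups around the reacting atoms in the drawing: `CO[C:1]1=[C:6](c2ccncc2)[CH2:5][S:2](=O)(=O)[CH2:7]1>>CO[C:1]([C:6](c1ccncc1)=[CH2:5])=[CH2:7].O=[S:2]=O`. The step drawn here, read from left to right, is a cheletropic loss of sulfur dioxide from a 3-sulfolene to a diene.

The reactant `CO[C:1]1=[C:6](c2ccncc2)[CH2:5][S:2](=O)(=O)[CH2:7]1` is a five-membered ring of four carbons and one sulfur. The sulfur, S2, carries two oxygens, each drawn with a double bond, and its two ring neighbours are the methylene carbons C5 and C7. Next to those stand the two carbons of the ring double bond: C6 beside C5, and C1 beside C7. C6 carries a pyridine ring, joined through the carbon para to its nitrogen, and C1 carries a methoxy group. Neither C1 nor C6 has a hydrogen.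

The right-hand side holds two separate molecules. One is the open-chain diene `[CH2:7]=[C:1](OC)[C:6](=[CH2:5])c1ccncc1`, with its four chain carbons in the row C5, C6, C1, C7 and methylene groups at both ends. The other is sulfur dioxide, `O=[S:2]=O`, in which S2 is bonded to oxygen alone.

Two bonds break: C5-S2 and C7-S2. No new bond joins atoms that were apart in the reactant, and the five-membered ring is gone. C5-C6 rises to a double bond, and C1-C7 rises to a double bond as well. C6-C1 drops to a single bond. No atom on either side carries a formal charge.

A reaction energy is the difference between the separate, relaxed molecules of the two sides; all energies are electronic energies in the gas phase; both levels are run on one set of geometries, from B3LYP-D3(BJ)/def2-SVP. This step's reaction energy is 6.8 kcal/mol at B3LYP-D3(BJ)/def2-SVP and 11.6 kcal/mol at B3LYP-D3(BJ)/def2-TZVP: a shift of +4.8 kcal/mol. In this class, with 493 steps counted, the median shift is +4.1 kcal/mol and eight of ten fall between +2.3 kcal/mol and +5.6 kcal/mol; this step is among those counted and lies inside that span. With a further step of this class in hand, the estimate of the reaction energy at B3LYP-D3(BJ)/def2-TZVP is the value at B3LYP-D3(BJ)/def2-SVP plus 4.1 kcal/mol, usually to within 1.8 kcal/mol, that span's farthest reach from its median; what the margin covers is the shift's spread among the counted steps, not the error of either level. Applied to this step, the rule turns 6.8 kcal/mol into 10.9 kcal/mol (plus 4.1 kcal/mol), where B3LYP-D3(BJ)/def2-TZVP gives 11.6 kcal/mol, 0.7 kcal/mol away, inside the margin.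

How often such an estimate holds was counted on some computed cases of the class; for further cases it may hold less often.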